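A: Start from `C[c:4]1[n:6][n:8][n:3](-c2cccc(-c3cccc(Cl)c3)c2)[n:1]1>>C[C:4]#[N+:1][N-:3]c1cccc(-c2cccc(Cl)c2)c1.[N:6]#[N:8]`: C4-N6 and N3-N8 have to break, and no bond forms between atoms that were apart.

B: Where do those two bonds sit in the ring?

A: The ring has five members, one carbon and four nitrogens. C4 carries the methyl group and has N6 and N1 as its ring neighbours. N3 carries the aryl group, a phenyl ring bearing a chlorophenyl group, and has N8 and N1 as its ring neighbours.

B: So the two breaking bonds flank the pair N6 and N8?

A: Yes. N6 and N8 are bonded to each other, and each has one further ring neighbour in the reactant and none in the product. They leave as molecular nitrogen, with N8-N6 drawn as a triple bond.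

B: And what stays behind?

A: An open chain runs from C4 through N1 to N3, with N1 at its centre. C4 has three neighbours in the reactant and two in the product: the methyl carbon and N1. N3 likewise has three and then two: the aryl carbon and N1. As drawn, C4-N1 is a triple bond in the product, N1 bears a formal plus charge and N3 a formal minus charge, so the chain is neutral overall.

B: How do the five ring bonds divide?

A: Two break and three stay. Of those three, one ends in the departing nitrogen and two end in the open chain. The bonds to the methyl group and to the aryl group stay in place, and one molecule becomes two.

B: How high is the barrier to this fragmentation?

A: No structure was relaxed in a solvent: each number there rests on single points at the gas-phase geometries and is set against the gas phase; energies are electronic, at B3LYP-D3(BJ)/def2-SVP, the barrier counted from the minimum at the reactant end of the path; 0.5 kcal/mol or less counts as about the same. The calculation gives this ring cleavage a barrier of 39.0 kcal/mol in the gas phase.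

B: In the conductor-like model acetonitrile raises the barrier by 0.9 kcal/mol and toluene raises it by 0.6 kcal/mol.

A: In SMD acetonitrile raises the barrier by 1.7 kcal/mol and toluene raises it by 1.3 kcal/mol.

B: The two continuum models part most for acetonitrile: SMD gives a barrier 0.8 kcal/mol higher than the conductor-like model.

A: The charges are IAO charges. The labelled atoms are the ring atoms as drawn, and at them C4-N6 and N3-N8 break while C4-N1 and N8-N6 become the triple bonds of the two products.

B: Signs aside, the labelled atoms bear 0.49 e less charge at the transition state than at the reactant end of the path. Take 100 steps computed alike whose labelled atoms bear over 0.10 e less charge, signs aside, at the transition state: acetonitrile in the conductor-like model lowers the barrier in 31 of them, leaves it about the same in 35 and raises it in 34; this step is among the 34 with the higher barrier; in SMD acetonitrile raises this step's barrier.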